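What has to happen in `CC(=O)/[CH:7]=[N+:1](/C)[CH2-:2].CC(=O)O[CH:6]=[CH2:4]>>CC(=O)O[C@@H:6]1[C@H:7](C(C)=O)[N:1](C)[CH2:2][CH2:4]1`, and how high is the barrier of this step?

Two bonds have to be made, C7-C6 and C2-C4, and no bond breaks. As drawn, from left to right, this step is a 1,3-dipolar cycloaddition of an azomethine ylide to an alkene. The ylide on the left is a chain of three atoms: C7, N1 and C2. C7 carries one hydrogen and an acetyl group and is double-bonded to N1. N1 carries a methyl group and the formal positive charge. C2 is a methylene end with the formal negative charge. The alkene is vinyl acetate. Its C6 carries one hydrogen and the acetoxy group, attached through oxygen, and its C4 is a methylene end. C6-C4 and C7-N1 each drop to a single bond. The product is a five-membered ring, a pyrrolidine: N1 is now a neutral amine nitrogen that keeps its methyl group, C7 and C6 are stereocentres bearing the acetyl and acetoxy groups, and C2 and C4 are ring methylene groups. The transition state has the exo shape, with acetoxy as the reference group on the alkene, and it is s-trans at the carbonyl group on C7.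

Harmonic frequencies, geometries and energies all come from B3LYP-D3(BJ)/def2-SVP; ideal gases, 1 atm each, 298.15 K; both barriers are heights above the separated molecules; throughout this class two molecules meet at the saddle point. To the electronic barrier are added the changes in zero-point energy and thermal enthalpy and the entropy term, which is minus the temperature times the change in entropy. In free energy the barrier of this step reads 22.0 kcal/mol, in electronic energy 5.9 kcal/mol: they differ by the correction, +16.1 kcal/mol. At the saddle point the two partners travel and tumble as one body; the free motion that is lost shows in the entropy term, +15.3 kcal/mol by itself. Four in five corrections among 170 counted steps of this class fall between +13.3 kcal/mol and +15.2 kcal/mol; the median is +14.3 kcal/mol; the step told here lies over that range. A margin of 1.0 kcal/mol around the electronic barrier plus 14.3 kcal/mol took in at least four in five of these steps: keep it for a further step. On this step the rule predicts 20.2 kcal/mol, the calculation finds 22.0 kcal/mol, 1.8 kcal/mol away, outside the margin.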